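`CC[N:1]=[N+:5]=[N-:2].c1cc([C:9]#[CH:3])ccn1`

An ethyl group sits on N1 of the azide `CC[N:1]=[N+:5]=[N-:2]`; its neighbour N5 carries the positive formal charge, and the far end, N2, carries the negative one and bears no group. The alkyne `c1cc([C:9]#[CH:3])ccn1` has a pyridine ring on C9, bonded through the ring carbon opposite the ring nitrogen, and one hydrogen on C3. The product side of the step is `CC[n:1]1[n:5][n:2][c:9](-c2ccncc2)[cH:3]1`. As drawn, from left to right, this step is a 1,3-dipolar cycloaddition of an azide to an alkyne. Two bonds are new on the product side, N1-C3 and N2-C9. The new bond N1-C3 joins the nitrogen that bears the ethyl group to the carbon that bears hydrogen. The new bond N2-C9 joins the unsubstituted end of the azide to the carbon that bears the pyridine ring. No link between two atoms is gone from the drawing; what differs is how three links are drawn. N1-N5 and N5-N2, each double in the azide, and C3-C9, triple in the alkyne, are bonds of a ring in the product. That ring has five atoms, three nitrogens and two carbons, in the sequence N1, N5, N2, C9, C3. The formal charges on N5 and N2 have no counterpart on the product side. The ethyl group and the pyridine ring stand on ring atoms separated by C3. Each reaction energy is taken between the separate, relaxed molecules of the two sides; one set of geometries, optimised at B3LYP-D3(BJ)/def2-SVP, serves both levels; the comparison is of electronic energies in the gas phase. From M06-2X/def2-TZVP to ωB97M-V/def2-TZVP this step's reaction energy goes from -73.8 kcal/mol to -77.0 kcal/mol; that is a shift of -3.2 kcal/mol. Within the class, over 427 counted steps, the shift has a median of -3.5 kcal/mol, eight of ten from -4.5 kcal/mol to -3.1 kcal/mol; this step, one of those counted, lies inside that span. As to a further step of the class, take 3.5 kcal/mol off its reaction energy at M06-2X/def2-TZVP to estimate the one at ωB97M-V/def2-TZVP, usually to within 1.0 kcal/mol (how far the span above reaches from its median); that margin is on the change of level alone. Worked on this step, -73.8 kcal/mol less 3.5 kcal/mol makes -77.3 kcal/mol; the calculation at ωB97M-V/def2-TZVP has -77.0 kcal/mol, 0.3 kcal/mol away, inside the margin.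

How often such an estimate holds was counted on some computed cases of the class; for further cases it may hold less often.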